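Bonds to make and break in `C[Se@:4](=[O:7])[CH2:5][CH2:8]C#N>>C[Se:4][OH:7].N#C[CH:8]=[CH2:5]`: H8-O7 is new on the product side, H8-C8 and C5-Se4 are gone. As drawn, from left to right, this step is a selenoxide syn elimination. On the left stands one molecule, `C[Se@:4](=[O:7])[CH2:5][CH2:8]C#N`. Se4 is a stereocentre as drawn and carries three groups: a methyl group, O7 by a double bond, and the methylene carbon C5. C5 is joined to C8, a carbon with two hydrogens, H8 being one of them, and the cyano group. On the right stand two molecules. One is `C[Se:4][OH:7]`, a selenenic acid with the methyl group on Se4 and the former H8 on O7; Se4-O7 drops to a single bond. The other is acrylonitrile, `[CH2:5]=[CH:8]C#N`: C8-C5 rises to a double bond, C5 is a methylene end, and C8 has one hydrogen and the cyano group. At the transition state, Se4, O7, H8, C8 and C5 form a ring of five atoms. Only the level of the energy changes: the geometries are those of B3LYP-D3(BJ)/def2-SVP; by reaction energy is meant the difference between the separate, relaxed molecules of the two sides; the energies are electronic, in the gas phase. This step's reaction energy reads -3.9 kcal/mol at B3LYP/def2-SVP and 2.5 kcal/mol at B3LYP-D3(BJ)/def2-SVP: a shift of +6.4 kcal/mol; so the reaction energy changes sign with the level. For this class (99 counted steps), shifts run from +6.4 kcal/mol to +11.7 kcal/mol in eight cases of ten, with a median of +8.2 kcal/mol; this step, not one of those counted, lies at the lower end of that span. With a further step of this class in hand, the estimate of the reaction energy at B3LYP-D3(BJ)/def2-SVP is the value at B3LYP/def2-SVP plus 8.2 kcal/mol, usually to within 3.5 kcal/mol, that span's farthest reach from its median; the margin is on the shift between the two levels alone, not on how accurate either level is. Worked on this step, -3.9 kcal/mol plus 8.2 kcal/mol makes 4.3 kcal/mol; at B3LYP-D3(BJ)/def2-SVP the calculation gives 2.5 kcal/mol; the difference, 1.8 kcal/mol, is inside the margin.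

How often such an estimate holds was counted on some computed cases of the class; for further cases it may hold less often.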